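The reactant `[H]/N=[CH:1]/[C:3](C)(C)[CH:9]=O` is built around a quaternary carbon, C3. Four groups sit on it: two methyl groups, the aldehyde carbon C9 with its oxygen, and the imine carbon C1. C1 in turn is doubly bonded to a nitrogen that bears one hydrogen, and it carries the hydrogen H1. The products are `C[C:3](C)=[C:1]=N`, in which C3 keeps its two methyl groups and C1 keeps the nitrogen, and `[CH2:9]=O`, which contains C9, its oxygen and H1. Reading the two sides against each other gives the bonds that must change. C3-C9 breaks. C1-H1 breaks. C9-H1 forms. The drawn single bond C3-C1 rises to a double bond. H1 therefore moves from C1 to C9 across the carbon that joins them, and the reacting atoms C1, C3, C9 and H1 form a ring of four atoms at the transition state.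

From the structures alone a forecaster expected a costly passage. The forecaster reasoned that a hydrogen carried across a ring of this size should meet a high barrier. It reasoned that the hydrogen on an imine carbon would be given up reluctantly. As to the sequence, the forecaster pictured H1 leaving C1 before C9 had taken hold of it, so that C1-H1 would change ahead of C9-H1. The forecaster thought that the saddle point would therefore be late, and that a second stage would come behind it in which the hydrogen should settle on the departing carbonyl carbon.

Two conventions are needed to follow the computed path. For the energies, the level is B3LYP-D3(BJ)/def2-SVP in the gas phase and the energies are given in electronic energy, unless something else is named; a barrier is counted from the minimum at the reactant end of the path. For the bonds, by bond order is meant the Wiberg bond order in the IAO basis.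

The place to look near the reactant end is the gap between H1 and C9, set beside the two bonds that are to be given up: at 4% of the stretch of the path in which the bonds change the electronic energy at B3LYP-D3(BJ)/def2-SVP in the gas phase is 25.9 kcal/mol above the minimum at the reactant end of the path, with C9-H1 at 1.90 Å (bond order 0.04), C1-H1 at 1.12 Å (0.87), C3-C9 at 1.62 Å (0.86).

What comes next is the top of the profile. The optimised saddle point stands at a barrier in electronic energy above the minimum at the reactant end of the path at B3LYP-D3(BJ)/def2-SVP in the gas phase that comes to 72.5 kcal/mol. A single-point energy on the same geometry yields a barrier in electronic energy above the minimum at the reactant end of the path at ωB97M-V/def2-TZVP//B3LYP-D3(BJ)/def2-SVP in the gas phase that comes to 76.7 kcal/mol. Concerning the height, the blind forecast of 60.0 kcal/mol for the barrier in electronic energy above the minimum at the reactant end of the path at B3LYP-D3(BJ)/def2-SVP in the gas phase came out 12.5 kcal/mol too low.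

Where on the path does this summit lie? The transition state comes at 42% of the stretch of the path in which the bonds change. With regard to its position, the blind forecast that the transition state would be late does not hold: judged by how far the bond changes have come, the transition state is central.

In which sequence do the bond changes come along the path? For the two bonds to H1 the calculation says that C1-H1 reaches half of its change at 30% of the stretch of the path in which the bonds change, and that C9-H1 reaches half of its change at 34% of that stretch. The blind forecast that C1-H1 would change before C9-H1 along the path does not hold: along the path C1-H1 and C9-H1 change together. The carbon-carbon bond has its own mark: C3-C9 reaches half of its change at 59% of the stretch of the path in which the bonds change. Accordingly, along the path C1-H1 changes before C3-C9, and along the path C9-H1 changes before C3-C9.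

How many stages does the profile have? The blind forecast that the path would run in two stages does not hold: the path runs in one stage.

It remains to look at the product end, where the attention goes to the separation of C9 from C3 and to the hydrogen now attached to C9: at 98% of the stretch of the path in which the bonds change the electronic energy at B3LYP-D3(BJ)/def2-SVP in the gas phase is 43.8 kcal/mol above the minimum at the reactant end of the path, with C9-H1 at 1.13 Å (bond order 0.90), C1-H1 at 2.39 Å (0.00), C3-C9 at 2.24 Å (0.16).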